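Start with the ring as drawn. The amino member is `C[C:7]1=[C:8](N)N[CH2:3][C:6]1=[O:2]` and the hydroxy member is `C[C:7]1=[C:8](O)N[CH2:3][C:6]1=[O:2]`. Each is a five-membered ring that holds a nitrogen, the methylene carbon C3, the carbonyl carbon C6 with its oxygen O2, the methyl-bearing C7, and C8. The group that is changed stands directly on C8, which also carries the ring nitrogen. In the step, the methylene carbon moves across the ring: C3-C6 breaks and C3-C8 forms. What is left is a three-membered ring of C3, C8 and nitrogen, with C7, C6 and O2 hanging off it as a ketene, as in `CC(=C=O)[C@]1(N)CN1`. The varied group therefore sits on an atom that receives a new bond, and the four reacting carbons make a ring of four atoms at the transition state.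

What would one expect from the structures alone? The forecaster reasoned that the amino group feeds the conjugated system of the starting ring harder than the hydroxy group does, and that the amino starting material should sit more comfortably for it. The forecaster argued that a strong donor on C8 would also make that carbon a poorer place for the migrating carbon to land. Both lines of thought should point the same way, and the forecaster expected the hydroxy member to have the lower barrier.

Now the energies need a convention: the level is ωB97M-V/def2-TZVP//B3LYP-D3(BJ)/def2-SVP in the gas phase and the energies are given in electronic energy, unless something else is named; a barrier is counted from the minimum at the reactant end of the path. On which member comes out below the other, the blind forecast that the hydroxy member would have the lower barrier holds: the barrier in electronic energy above the minimum at the reactant end of the path at ωB97M-V/def2-TZVP//B3LYP-D3(BJ)/def2-SVP in the gas phase for the hydroxy member, 79.9 kcal/mol, is lower than that for the amino member, 81.6 kcal/mol. For the difference itself, the calculation gives that the barrier in electronic energy above the minimum at the reactant end of the path at ωB97M-V/def2-TZVP//B3LYP-D3(BJ)/def2-SVP in the gas phase of the hydroxy member lies 1.7 kcal/mol below that of the amino member. On the size of that gap, the blind forecast of 3.0 kcal/mol for the gap by which the hydroxy member would lie below the other, both barriers taken in electronic energy above the minimum at the reactant end of the path at ωB97M-V/def2-TZVP//B3LYP-D3(BJ)/def2-SVP in the gas phase, came out 1.3 kcal/mol too large, which counts as a hit.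

Next comes where the step ends. The calculation finds that the reaction energy in electronic energy between the minima at the two ends of the path at ωB97M-V/def2-TZVP//B3LYP-D3(BJ)/def2-SVP in the gas phase for the amino member, 50.4 kcal/mol, is higher than that for the hydroxy member, 45.6 kcal/mol.

Then the two transition states, bond by bond. For any word on how far a bond has changed, by bond order is meant the Wiberg bond order in the IAO basis, at B3LYP-D3(BJ)/def2-SVP. The group stands on C8, and the bond to ask about at that carbon is C3-C8. According to the calculation, the two members are about the same in the C3-C8 distance, the share of its change in bond order that C3-C8 has made and the share of its change in bond order that C3-C6 has made, all at the transition state. That leaves the bond at the far side of the migrating carbon, where the calculation gives that C3-C6 at the transition state of the amino member, 2.33 Å, is longer than that bond at the transition state of the hydroxy member, 2.25 Å. Within the amino member, C3-C8 at the transition state of the amino member, 1.88 Å, is shorter than C3-C6, 2.33 Å. Within the hydroxy member, C3-C8 at the transition state of the hydroxy member, 1.86 Å, is shorter than C3-C6, 2.25 Å.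

Does the C3-C6 distance at the transition state go along with the barrier in this pair?

In this pair the lower barrier in electronic energy above the minimum at the reactant end of the path at ωB97M-V/def2-TZVP//B3LYP-D3(BJ)/def2-SVP in the gas phase goes with the shorter C3-C6 distance at the transition state.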